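Look at this step with me: `OCCn1cnc2OC(C)(C)[C:5](=[CH2:7])[c:8]2c1=O.C1[CH:4]CCCC1>>OCCn1cnc2OC(C)([C:5]([CH2:7][CH:4]3CCCCC3)[c:8]2c1=O)C`. The forecaster judged that attack at the methylene carbon C7 should be the favourable mode.

What happens here is an attack of a carbon radical at the unsubstituted end of a vinyl arene.

What can you read off the drawing? The substrate has a five-membered ring fused to a six-membered ring, and C8 belongs to both. C5 sits in the five-membered ring, and a double bond joins it to C7 outside that ring. The ring carbon next to C5 bears two methyl groups. The cyclohexyl radical carries its unpaired electron on C4. In the drawn product C7-C4 forms, C7-C5 becomes a single bond, and the unpaired electron sits on C5.

What did the forecaster make of that radical centre? It expected a tertiary radical at C5, conjugated through C8 with the ring. How long should the forming bond be at the saddle point? The forecaster reasoned that a carbon-carbon sigma bond replacing a pi bond should make the step strongly exothermic. It concluded that the transition state should be early, with the forming bond long.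

How high should the barrier be? The forecaster pictured contact between the cyclohexyl ring and the flat heterocycle binding the two partners. It expected some of that contact to be lost or reshaped at the transition state. It also thought a secondary radical should carry some cost of its own. The forecaster concluded that the barrier should combine this lost binding with a small intrinsic barrier.

Now leave the forecast and turn to the calculation.

A neural network potential named OrbMol v2 provided the coordinates and energies. Gas-phase electronic energy is meant, counted from the two partners' complex.

What do you find in the bonds around C5? The optimised structures give a C7-C5 separation of 1.33 Å at the reactant end and C5-C8 at 1.45 Å at the path's reactant end. Then come C7-C5 at 1.36 Å at the transition state and C5-C8 at 1.44 Å in the transition structure. Beyond those stand C7-C5 at 1.49 Å at the path's product end and C5-C8 at 1.38 Å at the product end.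

And the new bond? It stands at C7-C4 at 2.30 Å at the saddle point. The guess of 2.32 Å for C7-C4 was 0.02 Å too long. Once made, it shows C7-C4 measuring 1.54 Å at the path's end.

What about the energy of the whole step? You get a reaction energy of -28.0 kcal/mol from one end of the path to the other. And the climb itself? The partners face a barrier that comes to 8.5 kcal/mol. The blind forecast of 7.0 kcal/mol for the barrier turned out 1.5 kcal/mol too low. One conformer and arrangement of the partners was followed, and a lower one may exist. The potential mimics ωB97M-V with def2-TZVPD.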